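In `COC[C:1]#[N+:6][CH-:10][C:9](C)=[C:4](C)[CH3:2]>>COC/[CH:1]=[N:6]/[CH:10]=[C:9](/C)[C:4](C)=[CH2:2]`, a methoxymethyl group sits on C1 and a methyl group, C2 with H2 among its hydrogens, sits on C4, which carries a second methyl group. The step drawn here, read from left to right, is a [1,6] shift of hydrogen from a methyl group, cis to the dipole on the far carbon of the vinyl group, to the nitrile carbon of a C-vinyl nitrile ylide, giving a 2-azatriene. The reactant `COC[C:1]#[N+:6][CH-:10][C:9](C)=[C:4](C)[CH3:2]` has C1 triple-bonded to N6, which bears the positive formal charge. C10, with one hydrogen and the negative formal charge, joins N6 to C9. C9 carries a methyl group of its own and is double-bonded to C4. In the product `[CH2:2]=[C:4](C)/[C:9](C)=[CH:10]\[N:6]=[CH:1]\COC`, no atom bears a formal charge. H2-C2 breaks and H2-C1 forms: H2 passes from C2 to C1, which now holds the former H2 and the methoxymethyl group and is double-bonded to N6. C2-C4 rises to a double bond, with C2 as a methylene end. C4-C9 drops to a single bond. C9-C10 rises to a double bond. Barriers are told in electronic energy, at B3LYP-D3(BJ)/def2-SVP; barriers are heights above the reactant at its lowest located minimum; the structures are the gas-phase ones throughout, and a solvent model is laid on them in single-point calculations. This step has a barrier of 13.3 kcal/mol in a conductor-like polarizable continuum model of acetonitrile and one of 13.8 kcal/mol in the SMD (solvation model based on density) continuum model of acetonitrile, and the shift is +0.5 kcal/mol. Among the steps counted for the class, 166 in all, the median shift of the barrier is +0.6 kcal/mol; eight of ten lie between +0.5 kcal/mol and +0.8 kcal/mol; this step belongs to those counted and lies at the lower edge of that span. When a further step of the class is taken up, add 0.6 kcal/mol to its barrier in the conductor-like model of acetonitrile to estimate the one in the SMD model of acetonitrile, the margin being 0.2 kcal/mol (so far does the span reach from its median); that margin is on the change of model alone. Carried out on this step, the rule gives 13.3 kcal/mol plus 0.6 kcal/mol, that is 13.9 kcal/mol; the barrier computed in the SMD model of acetonitrile is 13.8 kcal/mol, and that leaves 0.1 kcal/mol, inside the margin; without the 0.6 kcal/mol of the rule the gap is 0.5 kcal/mol.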